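Before anything is claimed, what does the drawing hold? The reaction as drawn is `[CH:6]#[N+:2][NH-:4].C1CC[C:3](C2CC2)=[CH:9]C1>>C1CC[C@:3]2(C3CC3)[CH:6]=[N:2][NH:4][C@@H:9]2C1`. On the left, C6 carries one hydrogen and is joined to N2, which carries the positive formal charge. N4 sits on N2, with one hydrogen and the negative formal charge. In the partner, C3 and C9 are the two ends of a double bond inside a six-membered ring. C3 bears a cyclopropyl group and C9 one hydrogen. The bonds that must form are C6-C3 and N4-C9. A five-membered ring closes on the six-membered one. The C3-C9 bond drops to a single bond, and the triple bond C6-N2 drops to a double bond.

As drawn, from left to right, this step is a 1,3-dipolar cycloaddition of a nitrile imine to an alkene.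

What height of barrier should one look for? The forecaster expected a low barrier for so reactive a dipole meeting an unactivated alkene. It reasoned that this alkene would push that barrier up. A trisubstituted alkene should be harder to approach, and the forecaster thought that joining C6 to C3 was the less favourable orientation. What of the end point? The forecaster expected a strongly negative reaction energy. It reasoned that two strong new sigma bonds should outweigh the pi bonding given up. The new quaternary centre at C3 was thought to take a part of that back.

Those are expectations, and a number needs a convention before it means anything. Unless the sentence names something else, read every energy as electronic energy at ωB97M-V/def2-TZVP on geometries from B3LYP-D3(BJ)/def2-SVP in the gas phase and every barrier as measured from the separated molecules. Under that convention, how high is the saddle point? The calculation gives a barrier that comes to 11.8 kcal/mol in electronic energy above the separated molecules at ωB97M-V/def2-TZVP//B3LYP-D3(BJ)/def2-SVP in the gas phase. The blind forecast of 15.0 kcal/mol for the barrier in electronic energy above the separated molecules at ωB97M-V/def2-TZVP//B3LYP-D3(BJ)/def2-SVP in the gas phase lies 3.2 kcal/mol over the calculated value.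

But is a bare electronic energy the right quantity to trust? Zero-point energy is the vibrational energy a molecule retains even in its lowest state. Including it, the figure becomes a barrier that comes to 13.2 kcal/mol in electronic energy with zero-point energy above the separated molecules at ωB97M-V/def2-TZVP//B3LYP-D3(BJ)/def2-SVP in the gas phase. Enthalpy brings a barrier that comes to 12.5 kcal/mol in enthalpy above the separated molecules at ωB97M-V/def2-TZVP//B3LYP-D3(BJ)/def2-SVP in the gas phase. What does free energy say? The harmonic treatment answers with a barrier that comes to 25.2 kcal/mol in free energy (harmonic, 1 atm) above the separated molecules at ωB97M-V/def2-TZVP//B3LYP-D3(BJ)/def2-SVP in the gas phase. Does the handling of low modes disturb that figure? Treated after Grimme, they give a barrier that comes to 25.4 kcal/mol in free energy (low modes after Grimme, 1 atm) above the separated molecules at ωB97M-V/def2-TZVP//B3LYP-D3(BJ)/def2-SVP in the gas phase. And the standard state? Changing it leaves a barrier that comes to 23.5 kcal/mol in free energy (low modes after Grimme, 1 M) above the separated molecules at ωB97M-V/def2-TZVP//B3LYP-D3(BJ)/def2-SVP in the gas phase. The harmonic counterpart is a barrier that comes to 23.3 kcal/mol in free energy (harmonic, 1 M) above the separated molecules at ωB97M-V/def2-TZVP//B3LYP-D3(BJ)/def2-SVP in the gas phase.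

One choice still needs checking: each figure so far starts from the separated molecules. Where else can a count begin? The minimum at the reactant end of the path is the complex of the two partners. From there the calculation has a barrier that comes to 16.9 kcal/mol in electronic energy above the complex of the two partners at ωB97M-V/def2-TZVP//B3LYP-D3(BJ)/def2-SVP in the gas phase. In free energy the same start gives a barrier that comes to 18.8 kcal/mol in free energy (low modes after Grimme, 1 M) above the complex of the two partners at ωB97M-V/def2-TZVP//B3LYP-D3(BJ)/def2-SVP in the gas phase.

Where does the step lead? The path has a reaction energy that comes to -59.7 kcal/mol in electronic energy between the minima at the two ends of the path at ωB97M-V/def2-TZVP//B3LYP-D3(BJ)/def2-SVP in the gas phase. The same path has a reaction energy that comes to -51.6 kcal/mol in electronic energy between the minima at the two ends of the path at B3LYP-D3(BJ)/def2-SVP in the gas phase. The two sides have a reaction energy that comes to -66.6 kcal/mol in electronic energy between the separate, relaxed molecules of the two sides at ωB97M-V/def2-TZVP//B3LYP-D3(BJ)/def2-SVP in the gas phase. The blind forecast of -52.0 kcal/mol for the reaction energy in electronic energy between the separate, relaxed molecules of the two sides at ωB97M-V/def2-TZVP//B3LYP-D3(BJ)/def2-SVP in the gas phase lies 14.6 kcal/mol over the calculated value.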